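The bonds to be made and broken are named here by the atom labels of the drawing: `C[C:2](=[CH2:9])[C-:3](c1ccc(C#N)cc1)[N+:7](C)=[CH2:4]>>C[C:2]1=[C:3](c2ccc(C#N)cc2)[N:7](C)[CH2:4][CH2:9]1`. The step drawn here, read from left to right, is a 1,5-electrocyclisation of a C-vinyl azomethine ylide.

C4-C9 is the one new bond on the product side. No bond of the reactant is gone, and the other changes are changes of bond order. N7-C4 drops to a single bond. C2-C9 also drops to a single bond. C3-C2 rises to a double bond.

The reactant is an open chain that runs from C9 through C2, C3 and N7 to C4, and it is neutral overall while carrying two formal charges. C9 and C4 are its two methylene ends, each with two hydrogens. C9 is doubly bonded to C2, which bears a methyl group. C4 is doubly bonded to N7, which bears a second methyl group and the formal positive charge. C3 stands between C2 and N7, with the formal negative charge and no hydrogen. Its third substituent is a phenyl ring, and that ring has a cyano group para to C3.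

The product is a dihydropyrrole, a five-membered ring of one nitrogen and four carbons, and it carries no formal charges. In this ring, C4 and C9 are neighbouring methylene groups, linking N7 to C2. N7 is now a neutral amine nitrogen, bonded to C3, C4 and its methyl group.

A reaction energy is the difference between the reactant and the product, each at its lowest located minimum; the two levels differ in how the energy is computed, not in the structures: the geometries are those of B3LYP-D3(BJ)/def2-SVP; the comparison is of electronic energies in the gas phase. From B3LYP-D3(BJ)/def2-SVP to ωB97M-V/def2-TZVP this step's reaction energy goes from -42.2 kcal/mol to -49.7 kcal/mol: the reaction energy shifts by -7.5 kcal/mol. For this class (169 counted steps), the shift has its median at -6.9 kcal/mol; -8.1 kcal/mol to -4.1 kcal/mol holds eight of ten; among those counted, this step lies inside that span. With a further step of this class in hand, take 6.9 kcal/mol off its reaction energy at B3LYP-D3(BJ)/def2-SVP to estimate the one at ωB97M-V/def2-TZVP, with a margin of 2.8 kcal/mol (how far that span reaches from its median); the margin is on the shift between the two levels alone, not on how accurate either level is. This step by the rule: -42.2 kcal/mol less 6.9 kcal/mol comes to -49.1 kcal/mol; at ωB97M-V/def2-TZVP the calculation gives -49.7 kcal/mol; the two values lie 0.6 kcal/mol apart, inside the margin; if the 6.9 kcal/mol is left out, the gap comes to 7.5 kcal/mol.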